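Student: How far does the barrier of this double hydrogen transfer differ from one level of theory to the next?

Tutor: Let's start with what sits on the reacting atoms in `[H]/[N:2]=[C:7](\C)N.C[CH2:1][NH:4]O>>C[CH:7](N)[NH2:2].C/[CH:1]=[N:4]\O`. On one side, C7 carries a methyl group and an amino group and is double-bonded to N2, which bears one hydrogen. On the other, C1 carries a methyl group and H1 and is joined to N4, which bears H4 and a hydroxyl group. Reading across the arrow, C7-H1 and N2-H4 form, while C1-H1 and H4-N4 break. C1-N4 rises to a double bond, and C7-N2 drops to a single bond. At the saddle point the reacting atoms form a ring of six atoms.

The saddle point and the minima on both sides were optimised at B3LYP-D3(BJ)/def2-SVP, and every other level is a single point on those geometries. That leaves two questions: what does each change of level do to the barrier, and how high is the barrier at each level?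

We need one convention before any numbers: what follows is electronic energy at B3LYP-D3(BJ)/def2-SVP in the gas phase wherever nothing else is named, with each barrier counted from the separated molecules. Begin with the level whose name stands closest to the geometry's own: in electronic energy in the gas phase, the change from B3LYP-D3(BJ)/def2-SVP to B3LYP/def2-SVP//B3LYP-D3(BJ)/def2-SVP raises the barrier, counted from the separated molecules, by 6.7 kcal/mol. Two levels remain, each with another functional and another basis set. Taking the first of them, in electronic energy in the gas phase, the change from B3LYP-D3(BJ)/def2-SVP to M06-2X/def2-TZVP//B3LYP-D3(BJ)/def2-SVP raises the barrier, counted from the separated molecules, by 11.8 kcal/mol. Taking the second, in electronic energy in the gas phase, the change from B3LYP-D3(BJ)/def2-SVP to ωB97M-V/def2-TZVP//B3LYP-D3(BJ)/def2-SVP raises the barrier, counted from the separated molecules, by 12.4 kcal/mol.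

As for the heights themselves, keeping the structures of the saddle point and of the minima on both sides as B3LYP-D3(BJ)/def2-SVP gave them, the barrier in electronic energy above the separated molecules in the gas phase is 29.7 kcal/mol at B3LYP-D3(BJ)/def2-SVP, 36.4 kcal/mol at B3LYP/def2-SVP, 41.5 kcal/mol at M06-2X/def2-TZVP and 42.1 kcal/mol at ωB97M-V/def2-TZVP.

The two sides of the reaction raise a separate question: how far apart in energy do they lie? The step carries a reaction energy in electronic energy between the separate, relaxed molecules of the two sides at B3LYP-D3(BJ)/def2-SVP in the gas phase that comes to 4.3 kcal/mol. Beside it stands a reaction energy in electronic energy between the separate, relaxed molecules of the two sides at B3LYP/def2-SVP//B3LYP-D3(BJ)/def2-SVP in the gas phase that comes to 4.5 kcal/mol. Next comes a reaction energy in electronic energy between the separate, relaxed molecules of the two sides at M06-2X/def2-TZVP//B3LYP-D3(BJ)/def2-SVP in the gas phase that comes to 3.7 kcal/mol. The series closes with a reaction energy in electronic energy between the separate, relaxed molecules of the two sides at ωB97M-V/def2-TZVP//B3LYP-D3(BJ)/def2-SVP in the gas phase that comes to 3.7 kcal/mol.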